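How far along its path does the saddle point lie when this bicyclic adduct gives up dinitrogen, and does this step go with others of its kind?

That is a good question to take slowly, and we can begin with the groups in the reaction as drawn, `CC(=O)[C@@]1(C)C[C@H:3]2[N:8]=[N:4][C@@H:6]1[CH:2]=[N:7]2>>CC(=O)[C@@]1(C)C[CH:3]=[N:7][CH:2]=[CH:6]1.[N:4]#[N:8]`. The carbons that hold the nitrogen pair are C6 and C3, and each carries one hydrogen. C6 is bonded to a quaternary ring carbon, and that carbon bears an acetyl group and a methyl group. The acetyl and methyl groups therefore sit on the neighbouring carbon of C6, and neither sits on a reacting atom itself. C3 is bonded to a methylene group, which links it to the same quaternary carbon. The remaining ring partners are C2 on C6 and N7 on C3. C2 carries one hydrogen, and N7 carries none. These two atoms are joined by a double bond in the adduct.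

The step drawn here, read from left to right, is a retro-Diels-Alder loss of dinitrogen from the bicyclic adduct of an azine and an alkene.

Now let us follow the atoms. In the adduct, C3 and C6 are the bridgeheads, and three two-atom links join them: N8 and N4; N7 and C2; and the methylene group and the quaternary carbon. Two bonds break, C6-N4 and N8-C3. This frees N4 and N8 as `[N:4]#[N:8]`. N4-N8 is drawn double in the adduct and triple in that small molecule. No new bond joins two atoms that were apart in the adduct.

The other fragment is `CC(=O)[C@]1(C)[CH:6]=[CH:2][N:7]=[CH:3]C1`, and its changes lie within the link that remains. C6-C2 rises to a double bond. C3-N7 rises to a double bond as well. N7-C2 drops to a single bond. The ring of this product has six atoms: the quaternary carbon, the methylene carbon, C3, N7, C2 and C6. The acetyl and methyl groups stay on the quaternary carbon, which is now bonded to the alkene carbon C6. The methylene group now links that quaternary carbon to the imine carbon C3.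

How far a bond has come means the share that it has made of its change in Wiberg bond order between the path's two ends; energies are electronic, at B3LYP-D3(BJ)/def2-SVP, in the gas phase, counted from the minimum at the reactant end of the path.

This step's barrier is 7.7 kcal/mol and its reaction energy -34.4 kcal/mol.

The saddle point in numbers: C6-N4 1.87 Å (bond order 0.55) and N8-C3 1.78 Å (bond order 0.60).

At the saddle point the two breaking bonds have come 39% of their way on the mean; its class, 376 steps computed alike, has a median of 39%, with eight of ten from 36% to 42%: this step lies inside that span.

Cut in two at their median reaction energy, -35.3 kcal/mol, these steps stand so: the more downhill half has its saddle points at a median of 38%, the other half at 39%: within a point of each other: in this class the two halves do not part; this step is of the less downhill half.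

Its class beside two others computed alike, in the order of their median reaction energies; each gives that median and the median of how far the bonds have come at the saddle points: this step's class, 376 steps: -35.3 kcal/mol, 39%; a propargyl Claisen-type [3,3]-sigmatropic rearrangement to an allene, 206 steps: -23.6 kcal/mol, 39%; a 1,5-shift of a silyl group between the two oxygens of a silyl enol ether of a 1,3-dicarbonyl compound, 49 steps: +0.7 kcal/mol, 50%.

A next step of this step's class has 3 points to allow for around the class's median: eight of ten or more of its steps keep within that.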